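`CO[C:4]1=[CH:1][CH:6]=[CH:7]C1.N#C[C:5]#[CH:2]>>CO[C@@:4]12C[C@@H:7]([CH:6]=[CH:1]1)[CH:2]=[C:5]2C#N`

`C[C:4]1=[CH:1][CH:6]=[CH:7]C1.N#C[C:5]#[CH:2]>>C[C@:4]12C[C@H:7]([CH:6]=[CH:1]1)[CH:2]=[C:5]2C#N`

The two reactions drawn here belong to one class: read from left to right, each is a Diels-Alder reaction with an alkyne as the dienophile.

The methoxy member and the methyl member share one skeleton. Each takes the same alkyne, cyanoacetylene, in which C5 carries the cyano group, C2 carries a hydrogen, and C5-C2 is the triple bond. Each starts from a cyclopentadiene: a five-membered ring with the double bonds C4-C1 and C6-C7, closed by an unlabelled methylene carbon that joins C7 back to C4. The two ends of the diene are C4 and C7. Two bonds form, C4-C5 and C7-C2, and no bond breaks. In the same step, C4-C1 drops to a single bond, C6-C7 drops to a single bond, C1-C6 rises to a double bond, and the triple bond C5-C2 becomes a double bond.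

The one change sits on C4: the methoxy member has a methoxy group there, joined through its oxygen, and the methyl member has a methyl group. That group stands directly on a reacting atom, one that gains a bond. C7 carries a hydrogen in both members.

Each product is a norbornadiene. A new six-membered ring runs through C4, C1, C6, C7, C2 and C5, and the methylene carbon bridges C4 and C7. C1-C6 and C5-C2 are the double bonds of this ring, the cyano group stays on C5, and C4, now a bridgehead, keeps its methoxy or methyl group.

The energies in both media rest on the geometries optimised in the gas phase; electronic energy and the level B3LYP-D3(BJ)/def2-SVP apply to every barrier here; the two barriers have the same kind of zero: the separated molecules; no lower barrier is named where the two lie within 1.0 kcal/mol.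

In the gas phase, the methoxy member has a barrier of 5.5 kcal/mol and the methyl member one of 7.1 kcal/mol: the two lie 1.6 kcal/mol apart, and the methoxy member has the lower barrier.

The barriers in a conductor-like polarizable continuum model of acetonitrile are 4.3 kcal/mol for the methoxy member and 6.2 kcal/mol for the methyl member, a gap of 1.9 kcal/mol with the methoxy member as the lower.

From the gas phase to the conductor-like model of acetonitrile the methoxy member's barrier moves by -1.2 kcal/mol and the methyl member's by -0.9 kcal/mol: the gap (the methyl member's barrier less the methoxy member's) goes from +1.6 kcal/mol to +1.9 kcal/mol and so moves by 0.3 kcal/mol.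

With 61 pairs of 81 reactions of this class counted, a gap moves by 0.5 kcal/mol in the median where a barrier moves by 1.3 kcal/mol (sizes alone), and by 0.9 kcal/mol or less in eight pairs of ten; counted over the 39 pairs whose gap is called in the gas phase: the same order in the conductor-like model of acetonitrile in 37, the other order in none, too close to call in 2; the count takes in this pair too.

Should a further pair of this class come up, the gap in the conductor-like model of acetonitrile is usually found within 0.9 kcal/mol of the gap in the gas phase; against a gap's 0.5 kcal/mol, a barrier's own median move is 1.3 kcal/mol: twice as much or more; how true the continuum model is lies outside these numbers.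

This pair's gap moves by 0.3 kcal/mol, within the allowance of 0.9 kcal/mol; the pair's order holds: the methoxy member has the lower barrier in the gas phase and in the conductor-like model of acetonitrile.

How often such an estimate holds was counted on some computed cases of the class; for further cases it may hold less often.

B3LYP-D3(BJ)/def2-SVP puts the gas-phase barriers too low: on the same geometries ωB97M-V/def2-TZVP gives 13.3 kcal/mol for the methoxy member and 15.7 kcal/mol for the methyl member.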